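A: Take this drawing: `[CH2:6]1[CH2:8][CH2:4][CH2:7][CH2:3][C:2]1([C:9](NNc1c2cccnc2ccc1)=[O:5])[c:1]1c(F)cccc1`

B: Start at the quinoline end. From it a chain of linked nitrogens runs to C9, the carbonyl carbon, whose oxygen is O5. C9 is bonded to C2, and C2 also holds a fluorinated benzene ring through C1, with the fluorine on the ring carbon next to C1.

A: What moves?

B: No bond forms or breaks: this is a cyclohexane ring passing out of its chair.

A: The ring runs C2-C6-C8-C4-C7-C3 and closes back on C2, and all its atoms but C2 are methylene carbons.

B: OrbMol v2 (a neural network potential) gave both energies and geometries.

A: The forecaster took the ring for a close relative of parent cyclohexane, with changes arising mainly around quaternary C2. In the starting chair it placed the carbonyl group axial, able to turn away from the axial hydrogens on C7 and C8 yet still somewhat crowded, and it saw the equatorial aryl ring squeezed against C3 and C6, with its ortho fluorine adding to the strain. It reasoned that leaving the chair would relieve those contacts and let the geminal pair splay, bringing the twist-boat end point down a little from the parent's. It judged that this relief would be only partly felt at the barrier, where eclipsing around C2 costs dearly with large groups, although the path could put its near-planar segment away from C2. It treated the hydrazide chain and the quinoline as remote, acting only through weak contacts or hydrogen bonding. It therefore settled on a barrier a little below the parent's and a modestly reduced twist-boat energy.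

B: The two minima are a chair and a boat-like form. In the chair, C9 on C2 is axial and C1 on C2 is equatorial. A chair with an axial group need not be the lower of the ring's two chairs.

A: The ring's puckering amplitude goes from 0.57 Å in the chair to 0.57 Å in the transition state and to 0.75 Å in the boat-like form. A turn about C9-C2 comes with the motion.

B: The measure is gas-phase electronic energy, from the first minimum, except where stated.

A: The ring crosses a barrier of 10.2 kcal/mol in electronic energy.

B: The barrier rests on a single starting conformer.

A: On the barrier in electronic energy the forecaster gave 10.0 kcal/mol, which is 0.2 kcal/mol too low. Thermal corrections give a free energy barrier of 10.2 kcal/mol at 298 K (low modes treated after Grimme).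

B: The potential imitates ωB97M-V/def2-TZVPD.

A: The end lies 6.7 kcal/mol above the start in electronic energy. The forecast of 4.5 kcal/mol for end minus start in electronic energy was 2.2 kcal/mol too low.

B: In free energy at 298 K the end lies at 6.4 kcal/mol against the start. The ring also faces a return barrier of 3.5 kcal/mol in electronic energy.

A: The step ends short of the opposite chair, which was left out.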